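`c12n(-c3c(OC[CH:9]=[CH2:6])[c:7]cc(N)c3)c(N)nc2cccc1`

How high is the barrier for the aryl radical carbon C7 to bond to the alkene carbon C9 of its own allyl group, and where does the step stand in energy once the ring has closed? The reaction as drawn is `c12n(-c3c(OC[CH:9]=[CH2:6])[c:7]cc(N)c3)c(N)nc2cccc1>>[CH2:6][C@H:9]1COc2[c:7]1cc(cc2-n1c2c(nc1N)cccc2)N`. As drawn, the step is an attack of an aryl radical on an allyl group that makes a five-membered ring.

On the left, C7 is a carbon of the substituted benzene ring; it carries the unpaired electron and bears no hydrogen. Its neighbour on that ring bears the ether oxygen, and the next carbon along bears an aminobenzimidazole group through a ring nitrogen. A second amino group sits directly on the benzene ring. The ether oxygen is joined to a methylene group, and that methylene to C9, which is doubly bonded to the terminal carbon C6. On the right, the product holds a new five-membered ring that contains the oxygen. C6 stands outside this ring as a methylene end with the unpaired electron. One bond forms, C9-C7, and C6-C9 becomes single.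

What separates C7 from C9 in the transition structure, and how long is C6-C9 there? The allyl double bond in the reactant shows a C6-C9 length of 1.32 Å at the start of the path. The transition state has C6-C9 at 1.35 Å in the transition state and a C9-C7 distance of 2.30 Å at the transition state. The product has C9-C7 at 1.52 Å at the end of the path and a C6-C9 distance of 1.48 Å in the path's last minimum.

Now the energy of the ring closure. In what comes next, the zero is the starting minimum, in gas-phase free energy (1 atm, 298 K, low modes after Grimme). The source of both geometries and energies is a neural network potential named OrbMol v2. The computation finds a 2.9 kcal/mol barrier for this ring closure. The computed step as a whole comes with a reaction energy of -33.4 kcal/mol, from one end of the path to the other. The path was followed from one starting conformer. The potential imitates ωB97M-V with def2-TZVPD.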